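What the forecaster had: the structures, the bonds that change, the level, the medium and the question. What it did not have: any number from the calculation.

The step as drawn: `[H]/N=[C:3](\N)[C:9](=[O:4])[O:5]N>>[O+:4]#[C-:9].[H]/N=[C:3](\N)[O:5]N`. On the left, C9 holds O4 by a double bond, and it also holds O5 and C3 by single bonds. C3 carries two nitrogen atoms, one doubly bonded and one an amino group, and O5 carries a nitrogen of its own. On the right, C9 and O4 have left as carbon monoxide, `[C-:9]#[O+:4]`, and C3 sits directly on O5 in `[H]/N=[C:3](\N)[O:5]N`. So C9-C3 and C9-O5 break and C3-O5 forms.

The forecaster reasoned that C3 would migrate from C9 onto O5 and that C9 would leave with O4 as carbon monoxide. It pictured the transition state as a tight triangle of C3, C9 and O5, with C3 bridging the other two. The forecaster judged this costly because two strong sigma bonds to C9 would be cut and only one new bond would be made. It thought that the two nitrogen atoms on C3 could donate into the developing bond to O5. The amino group on O5 was thought to make that oxygen a slightly poorer acceptor. The leaving fragment should already look like carbon monoxide once C9-C3 had stretched, and that should ease the end of the path. The forecaster concluded that these effects should soften the barrier somewhat. For the geometry it pictured a roughly symmetric triangle, with C3-O5 partly formed and C9-C3 stretched. The forecaster judged that both changes should be about equally advanced, so the transition state should be central.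

Now the calculation, starting with the height of the climb. What follows is electronic energy at M06-2X/def2-TZVP on geometries from B3LYP-D3(BJ)/def2-SVP in the gas phase wherever nothing else is named, with each barrier counted from the minimum at the reactant end of the path. For the climb itself, the barrier in electronic energy above the minimum at the reactant end of the path in the gas phase, always with the saddle point and the minima on both sides as optimised at B3LYP-D3(BJ)/def2-SVP, comes to 70.6 kcal/mol at B3LYP-D3(BJ)/def2-SVP, 69.9 kcal/mol at ωB97M-V/def2-TZVP and 71.2 kcal/mol at M06-2X/def2-TZVP. The blind forecast of 57.0 kcal/mol for the barrier in electronic energy above the minimum at the reactant end of the path at M06-2X/def2-TZVP//B3LYP-D3(BJ)/def2-SVP in the gas phase was 14.2 kcal/mol too low. For the whole step, the calculation has a reaction energy in electronic energy between the minima at the two ends of the path at M06-2X/def2-TZVP//B3LYP-D3(BJ)/def2-SVP in the gas phase that comes to 1.2 kcal/mol.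

On to the geometry, with the new bond in its finished form as the reference: the path ends with C3-O5 at 1.38 Å at the product end of the path. Now the transition state, where the optimised structure has C3-O5 at 1.88 Å at the transition state. The forecast of 1.90 Å for C3-O5 was 0.02 Å too long, which counts as a hit. The breaking carbon-carbon bond comes as a pair of values, C9-C3 at 1.53 Å at the reactant end of the path and C9-C3 at 1.81 Å at the transition state. The forecast of 1.85 Å for C9-C3 was 0.04 Å too long, which counts as a hit. The breaking carbon-oxygen bond has its own pair, C9-O5 at 1.37 Å at the reactant end of the path and C9-O5 at 2.00 Å at the transition state.

Next, bond orders. By bond order is meant the Wiberg bond order in the IAO basis, by charge the IAO charge, at B3LYP-D3(BJ)/def2-SVP. The transition state carries a bond order of 0.35 for C3-O5 at the transition state, a bond order of 0.52 for C9-C3 and a bond order of 0.36 for C9-O5. The bond that stays on the leaving carbon has a bond order of 2.26 for C9-O4. Setting the two breaking bonds side by side, the bond order of C9-C3 at the transition state, 0.52, is larger than that of C9-O5, 0.36.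

Charges come in pairs, reactant end and then transition state. The leaving carbon has a charge of 0.51 e on C9 at the reactant end of the path and a charge of 0.32 e on C9 at the transition state. The carbon bearing the two nitrogen atoms has a charge of 0.20 e on C3 at the reactant end of the path and a charge of 0.39 e on C3 at the transition state. The oxygen that joins it has a charge of -0.27 e on O5 at the reactant end of the path and a charge of -0.41 e on O5 at the transition state.

How far has each bond come? C3-O5 has made 34% of its change in bond order, C9-C3 has made 42% of its change in bond order and C9-O5 has made 64% of its change in bond order. Put bond against bond: at the transition state, C3-O5 is less advanced than C9-O5, and C9-O5 is further along than C9-C3 at the transition state. As for the sequence, along the path the bonds change in one stage. Along the path C9-O5 changes before C3-O5, and along the path C9-C3 lags behind C9-O5. The three forming and breaking bonds have made 47% of their change in bond order on average at the transition state, with a synchronicity of 0.81 at the transition state. The blind forecast that the transition state would be central holds: the transition state is central.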